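Which bonds have to be made and broken in `C/[C:4](N)=[N:6]/C[C:7](=O)[OH:3]>>C[C:4](N)([N:6]1C[C:7]1=O)[OH:3]`, and what barrier does this step have?

Two bonds have to be made, C7-N6 and C4-O3, and one has to be broken, C7-O3, while C4-N6 drops to a single bond. The steps of one class all share one pattern of changing bonds between the same elements; in this step a carbon-nitrogen bond forms, a carbon-oxygen bond forms, a carbon-oxygen bond breaks and a carbon-nitrogen double bond becomes a single bond; the members are steps that start from one molecule, taken from a public data set and computed anew. Membership goes by the changing bonds and by which of them share an atom, not by what else the molecule bears; the largest member has 9 non-hydrogen atoms.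

Now let us read the reactant slowly. It is an open chain. C4 bears a methyl group and an amino group, and it is doubly bonded to N6. N6 bears a methylene group, and the carbon of that group is joined to C7. C7 is the carbon of a carboxylic acid group: it carries a carbonyl oxygen and the hydroxyl oxygen O3. The path from C4 to C7 runs through N6 and the methylene carbon. At the saddle point, C4, N6, C7 and O3 form a ring of four atoms.

The product holds a new three-membered ring made of N6, the methylene carbon and C7, with the carbonyl oxygen on C7. N6 now bears three carbons. C4 now bears four single bonds: to the methyl carbon, the amino nitrogen, the hydroxyl oxygen O3 and the ring nitrogen N6.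

Barriers from the minimum at the reactant end of the path, in electronic energy, in the gas phase, on geometries optimised at B3LYP-D3(BJ)/def2-SVP. At M06-2X/def2-TZVP this step's barrier is 75.4 kcal/mol, at ωB97M-V/def2-TZVP 73.5 kcal/mol: a move by -1.9 kcal/mol. Of its class 74 steps are computed alike: for them that move has a median of -2.6 kcal/mol, and eight of ten lie between -3.7 kcal/mol and -1.8 kcal/mol: this step lies inside that span. The barrier at M06-2X/def2-TZVP with the class's median added came within 1.1 kcal/mol of the barrier at ωB97M-V/def2-TZVP in eight of ten or more of these steps: allow for as much on a next step of the class. Taken as it is, this step's barrier at M06-2X/def2-TZVP misses the one at ωB97M-V/def2-TZVP by 1.9 kcal/mol; once the median is added the distance is 0.7 kcal/mol (the sum: 72.8 kcal/mol): within the allowance. This step is one of the 74 steps counted.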